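In `CC[C:8]#[N+:3][O-:5].O=C1C=C(Cl)C(=O)[CH:4]=[CH:6]1>>CC[C:8]1=[N:3][O:5][C@@H:4]2C(=O)C(Cl)=CC(=O)[C@H:6]12` two bonds have to be made, C8-C6 and O5-C4, and nothing has to be broken outright. The new bonds are paid for in multiple bonds: C8-N3 goes from a triple bond to a double bond, and C6-C4 drops to a single bond. As drawn, N3-O5 is a single link on both sides of the arrow.

Take the two partners in turn. The left-hand one is a nitrile oxide, `CC[C:8]#[N+:3][O-:5]`: an ethyl group on C8, then the line of C8, N3 and O5, with a formal plus on N3 and a formal minus on O5. The right-hand one is a chloroquinone, `O=C1[CH:6]=[CH:4]C(=O)C(Cl)=C1`: a six-membered ring with two carbonyl groups across from each other and two carbon-carbon double bonds. One of those double bonds carries the chlorine. The other is C6-C4, with one hydrogen on each carbon, and that is the one that reacts. The chlorine-bearing double bond comes through untouched.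

With an unsymmetrical quinone the orientation needs a careful read. C4 is bonded to the carbonyl carbon that is attached to the chlorine-bearing carbon, and C6 is bonded to the other carbonyl carbon. O5 goes onto C4 and C8 goes onto C6. So the ring oxygen ends up on the chlorine side of the quinone.

The product, `CC[C:8]1=[N:3][O:5][C@@H:4]2C(=O)C(Cl)=CC(=O)[C@H:6]12`, has a five-membered ring of C8, N3, O5, C4 and C6, fused to the six-membered ring along C6-C4. C8 keeps its ethyl group and has a double bond to N3. C4 and C6 each carry one hydrogen and are drawn as stereocentres, and both carbonyl groups stay in place. At the saddle point the reacting atoms form a ring of five atoms. How high is the climb through that saddle point?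

Each number in a solvent rests on single points at the gas-phase geometries, in electronic energy at B3LYP-D3(BJ)/def2-SVP, and is set against the gas phase; the barrier is counted from the complex of the two partners; up to 0.5 kcal/mol counts as about the same. For this step the calculation gives a barrier of 13.5 kcal/mol in the gas phase. In the conductor-like model acetonitrile raises the barrier by 0.2 kcal/mol and toluene raises it by 0.1 kcal/mol: both count as about the same as in the gas phase. In SMD acetonitrile raises the barrier by 0.4 kcal/mol and toluene raises it by 0.6 kcal/mol: the first counts as about the same as in the gas phase. Which of the two continuum models is used, the conductor-like one or SMD, moves the barrier by no more than 0.5 kcal/mol for either solvent. The charges are IAO charges. The labelled atoms are C8, N3 and O5 of the nitrile oxide and C4 and C6 of the quinone ring; at them C8-C6 and O5-C4 form, C8-N3 goes from a triple bond to a double bond, and C6-C4 drops to a single bond. Signs aside, the labelled atoms bear 0.12 e less charge at the transition state than at the reactant end of the path. Of every 100 steps computed alike whose labelled atoms bear over 0.10 e less charge, signs aside, at the transition state, acetonitrile in the conductor-like model lowers the barrier in 30, leaves it about the same in 35 and raises it in 35: this step is one of the 35 with about the same barrier; in SMD acetonitrile leaves this step's barrier about the same.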